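`c1ccc([C:7]#[N+:2][S-:3])cc1.COC(=O)[CH:1]=[CH2:8]`

The phenyl ring sits on C7 of the nitrile sulfide `c1ccc([C:7]#[N+:2][S-:3])cc1`, the carbon at one end of the three-atom chain C7, N2, S3. As drawn, C7 is triple-bonded to N2, N2 carries the formal positive charge, and the formal negative charge stands on S3, the terminal atom of the chain. The alkene `COC(=O)[CH:1]=[CH2:8]` has its carbon-carbon double bond between C1 and C8: C1 bears the methyl ester group and one hydrogen, and C8 is a methylene end with two hydrogens. The drawn product, `COC(=O)[C@H:1]1[S:3][N:2]=[C:7](c2ccccc2)[CH2:8]1`, is a five-membered ring that holds one sulfur, one nitrogen and three carbons. Its ring runs C1, S3, N2, C7, C8 and back to C1, with the phenyl ring still on C7 and the ester group still on C1. Two bonds form. The new bonds are C7-C8, which links the phenyl-bearing carbon to the methylene end, and S3-C1, which links the sulfur to the ester-bearing carbon. C8-C1 drops to a single bond. C7-N2 is drawn as a triple bond on the left and as a double bond on the right. N2 takes on no new partner and stands between S3 and C7 in the ring.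

The step drawn here, read from left to right, is a 1,3-dipolar cycloaddition of a nitrile sulfide to an alkene.

The structures leave several matters open. Where on the path does the transition state lie? How high is it? How many stages does the path have? Do C7-C8 and S3-C1 change together or one after the other? The answers come from following the path from the reactant end towards the product end. By bond order is meant the Wiberg bond order in the IAO basis. Unless something else is named, an energy here is an electronic energy at B3LYP-D3(BJ)/def2-SVP in the gas phase, and a barrier is counted from the complex of the two partners.

The atoms to watch are the two pairs C7, C8 and S3, C1. 3% into the stretch of the path in which the bonds change, the electronic energy at B3LYP-D3(BJ)/def2-SVP in the gas phase stands at 7.7 kcal/mol above the complex of the two partners; C7-C8 is 2.70 Å long (bond order 0.06), S3-C1 is 3.06 Å long (0.06).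

The next place to look is the saddle point. The transition state comes at 35% of the stretch of the path in which the bonds change, and judged by how far the bond changes have come, the transition state is early. The climb to it comes out as a barrier in electronic energy above the complex of the two partners at B3LYP-D3(BJ)/def2-SVP in the gas phase that comes to 11.7 kcal/mol, and beside it stands a barrier in electronic energy above the complex of the two partners at ωB97M-V/def2-TZVP//B3LYP-D3(BJ)/def2-SVP in the gas phase that comes to 13.8 kcal/mol. As for the shape of the profile, the path has a single stage.

At what point of the stretch is each new bond half changed? C7-C8 is half changed at 48% of the stretch of the path in which the bonds change, and S3-C1 is half changed at 57% of that stretch.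

The same two pairs of atoms call for a further look on the far side of the saddle point. 49% into the stretch of the path in which the bonds change, the electronic energy at B3LYP-D3(BJ)/def2-SVP in the gas phase stands at 9.2 kcal/mol above the complex of the two partners; C7-C8 is 2.03 Å long (bond order 0.52), S3-C1 is 2.67 Å long (0.36). At 49% of that stretch the path is not yet at its end: the energy there lies 42.1 kcal/mol above the minimum at the product end of the path. The step has a -32.9 kcal/mol reaction energy in electronic energy between the minima at the two ends of the path at B3LYP-D3(BJ)/def2-SVP in the gas phase. For steps of this kind the more reliable ωB97M-V/def2-TZVP puts the reaction energy about 10 kcal/mol lower than B3LYP-D3(BJ)/def2-SVP does, which would make it about -43 kcal/mol for this step.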